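The question is this: when `COC(=O)[N:6]=[N+:9]=[N-:8]` adds across the ring double bond of `COC[C:3]1=[CH:7]CCC1`, which orientation of the azide has the lower barrier, and what do the two transition states look like?

Start with the atoms as drawn. In the azide, N6 bears the methoxycarbonyl group, N8 is the bare end of the nitrogen chain, and N9 stands between them with the formal positive charge. N8 has the formal negative charge. The alkene is a five-membered ring with one double bond, C3-C7. C3 bears the methoxymethyl group and carries no hydrogen, whereas C7 bears one hydrogen. Each of these two carbons also has a ring methylene as a neighbour.

Two bonds must form, each from an end nitrogen of the azide to an alkene carbon, and N9 makes no new bond to carbon. That leaves two ways to join the molecules. The path with the methoxymethyl-bearing carbon at the substituted nitrogen makes N6-C3 and N8-C7: `COC(=O)[N:6]=[N+:9]=[N-:8].COC[C:3]1=[CH:7]CCC1>>COC[C@@:3]12CCC[C@@H:7]1[N:8]=[N:9][N:6]2C(=O)OC`. In its product, `COC[C@@:3]12CCC[C@@H:7]1[N:8]=[N:9][N:6]2C(=O)OC`, the carbon with the methoxymethyl group is bonded directly to the nitrogen with the methoxycarbonyl group. The path with the methoxymethyl-bearing carbon at the terminal nitrogen makes N6-C7 and N8-C3: `COC(=O)[N:6]=[N+:9]=[N-:8].COC[C:3]1=[CH:7]CCC1>>COC[C@:3]12CCC[C@H:7]1[N:6](C(=O)OC)[N:9]=[N:8]2`. In its product, `COC[C@:3]12CCC[C@H:7]1[N:6](C(=O)OC)[N:9]=[N:8]2`, N6 is bonded to C7 and C3 is bonded to N8. Each product holds a new five-membered ring of three nitrogens and two carbons, fused to the original carbocycle. On both paths C3-C7 drops to a single bond, and N6-N9 drops to a single bond.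

The forecaster thought that the alkene would act as the electron-rich partner and the azide as the electron-poor one. It reasoned that the filled orbital of the alkene would have its larger lobe on the less substituted C7. It reasoned, mistakenly, that the empty orbital of the azide would have its larger lobe on N6, though in an azide that lobe is on the terminal nitrogen, here N8. On the forecaster's premise, the strongest overlap should then pair C7 with N6 and C3 with N8. The forecaster argued that placing C3 on N6 would bring the methoxymethyl group and the methoxycarbonyl group into one corner of the forming ring. Placing C3 at N8 should leave the methoxycarbonyl group beside the small hydrogen on C7. The forecaster expected that both arguments would point to one orientation, and it expected that the methoxymethyl-bearing carbon at terminal nitrogen path would have the lower barrier.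

What follows is electronic energy at ωB97M-V/def2-TZVP on geometries from B3LYP-D3(BJ)/def2-SVP in the gas phase, with each barrier counted from the separated molecules, wherever nothing else is named. The blind forecast that the methoxymethyl-bearing carbon at terminal nitrogen path would have the lower barrier does not hold: the barrier in electronic energy above the separated molecules at ωB97M-V/def2-TZVP//B3LYP-D3(BJ)/def2-SVP in the gas phase on the methoxymethyl-bearing carbon at substituted nitrogen path, 17.9 kcal/mol, and that on the methoxymethyl-bearing carbon at terminal nitrogen path, 18.5 kcal/mol, are about the same.

Now for the saddle points themselves. By bond order is meant the Wiberg bond order in the IAO basis, by charge the IAO charge, at B3LYP-D3(BJ)/def2-SVP. Both saddle points hold the reacting atoms in a ring of five atoms. The transition state is early in both paths.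

Start with the two forming bonds. N6-C3 at the transition state of the methoxymethyl-bearing carbon at substituted nitrogen path, 2.24 Å, is longer than N8-C7, 2.17 Å. The rival saddle point joins the same two nitrogens to the opposite carbons, and there N6-C7 at the transition state of the methoxymethyl-bearing carbon at terminal nitrogen path, 2.24 Å, is longer than N8-C3, 2.18 Å.

At the azide ends, the two paths are about the same in the charge on N6 and the charge on N8, all at the transition state. Turning to the alkene carbons, the calculation has 0.06 e on C3 at the transition state of the methoxymethyl-bearing carbon at substituted nitrogen path and -0.15 e on C7. The rival saddle point has -0.01 e on C3 at the transition state of the methoxymethyl-bearing carbon at terminal nitrogen path and -0.08 e on C7.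

What remains is the gap between the two barriers. The barrier in electronic energy above the separated molecules at ωB97M-V/def2-TZVP//B3LYP-D3(BJ)/def2-SVP in the gas phase of the methoxymethyl-bearing carbon at terminal nitrogen path and that of the methoxymethyl-bearing carbon at substituted nitrogen path lie 0.6 kcal/mol apart, which counts as about the same. The methoxymethyl-bearing carbon at substituted nitrogen path and the methoxymethyl-bearing carbon at terminal nitrogen path lie too close to name a winner.

Beyond the saddle points lie the two fused products. The reaction energy in electronic energy between the separate, relaxed molecules of the two sides at ωB97M-V/def2-TZVP//B3LYP-D3(BJ)/def2-SVP in the gas phase on the methoxymethyl-bearing carbon at terminal nitrogen path, -36.3 kcal/mol, is higher than that on the methoxymethyl-bearing carbon at substituted nitrogen path, -37.4 kcal/mol.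

One further comparison takes the same pair of saddle points. The barrier in electronic energy above the separated molecules at B3LYP-D3(BJ)/def2-SVP in the gas phase on the methoxymethyl-bearing carbon at substituted nitrogen path, 10.0 kcal/mol, and that on the methoxymethyl-bearing carbon at terminal nitrogen path, 11.0 kcal/mol, are about the same.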